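A: Look at the left side of `C[O:5][C:3][CH2:4]C(F)(F)F>>C[O:5]/[CH:3]=[CH:4]/C(F)(F)F`. C3 has two neighbours only, the methoxy oxygen O5 and the carbon C4, and it bears no hydrogen, so it is a carbene carbon.

B: And next to it?

A: C4 is a methylene carbon. It carries H4, a second hydrogen and the trifluoromethyl group, so that group stands on the neighbour of C3 and not on C3 itself.

B: What does the right side have that the left lacks?

A: A double bond between C3 and C4. C3 now carries the former H4 and keeps the methoxy group, while C4 keeps the trifluoromethyl group and its second hydrogen. The product is an enol ether, `CO/C=C/C(F)(F)F`.

B: Which bonds must change in the drawing?

A: H4-C4 breaks, H4-C3 forms and C4-C3 rises to a double bond, all in the same step.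

B: And the methoxy group?

A: O5-C3 is drawn as a single bond on both sides, and O5 keeps its methyl group.

B: Then the skeleton stays as it is?

A: Yes. Read along the chain on either side and you meet the methyl carbon, O5, C3, C4 and the trifluoromethyl carbon, in that order, so reactant and product are isomers.

B: So the whole step is one hydrogen passing from C4 to C3?

A: Yes, a shift of H4 between two neighbouring carbons, and a carbene becomes an enol ether.

B: How high is the barrier to that shift?

A: Each number in a solvent rests on single points at the gas-phase geometries, in electronic energy at B3LYP-D3(BJ)/def2-SVP, and is set against the gas phase; the barrier is counted from the minimum at the reactant end of the path; up to 0.5 kcal/mol counts as about the same. For the shift of H4 the calculation finds a barrier of 24.9 kcal/mol in the gas phase.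

B: In the conductor-like model acetonitrile raises the barrier by 2.3 kcal/mol and toluene raises it by 1.3 kcal/mol.

A: In SMD acetonitrile raises the barrier by 2.1 kcal/mol and toluene raises it by 0.7 kcal/mol.

B: The two continuum models part most for toluene: SMD gives a barrier 0.6 kcal/mol lower than the conductor-like model.

A: The charges are IAO charges.

B: The named atoms are H4, the hydrogen that shifts, C3, the carbene carbon, C4, the methylene carbon, and O5, the methoxy oxygen; H4-C3 forms, H4-C4 breaks and C4-C3 rises to a double bond.

A: Signs aside, the named atoms bear 0.13 e more charge at the transition state than at the reactant end of the path. Take 100 steps computed alike whose named atoms bear over 0.10 e more charge, signs aside, at the transition state: acetonitrile in the conductor-like model lowers the barrier in 62 of them, leaves it about the same in 21 and raises it in 17; this step is among the 17 with the higher barrier; in SMD acetonitrile raises this step's barrier.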